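Which bonds have to be made and broken, label by label, in `CCO[C@H:9]1[O:5][O:6][O:3][C@@H:1]1C>>C[CH:1]=[O:3].CCO/[CH:9]=[O+:5]/[O-:6]`?

The step drawn here, read from left to right, is a cycloreversion of a primary ozonide to a carbonyl oxide and a carbonyl compound.

Two bonds break, C9-C1 and O6-O3, and no bond joins atoms that were apart. The reactant is a five-membered ring running C9, O5, O6, O3, C1 and back to C9, with three oxygens in a row. C9 carries the ethoxy group and a hydrogen; C1 carries the methyl group and a hydrogen; both are stereocentres. Cutting the ring at those two bonds gives two molecules. In the carbonyl compound, O3-C1 rises to a double bond, and C1 is now an aldehyde carbon. In the carbonyl oxide, C9-O5 rises to a double bond, O5 bears the formal positive charge, and O6, now terminal, bears the formal negative charge.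

Both barriers are electronic energies in the gas phase, counted from the reactant at its lowest located minimum, on geometries from B3LYP-D3(BJ)/def2-SVP.

This step's barrier is 30.2 kcal/mol at M06-2X/def2-TZVP and 29.1 kcal/mol at ωB97M-V/def2-TZVP: it moves by -1.1 kcal/mol.

For that change the class's median is -1.4 kcal/mol over 31 steps computed alike; eight of ten lie between -1.8 kcal/mol and -1.3 kcal/mol; this step lies over the upper end of that span.

For a next step computed alike expect the barrier at ωB97M-V/def2-TZVP within 0.4 kcal/mol of its barrier at M06-2X/def2-TZVP plus the class's median: it held in eight of ten or more of these steps.

If nothing is added, this step's barrier at M06-2X/def2-TZVP is 1.1 kcal/mol off the one at ωB97M-V/def2-TZVP; the sum with the median, 28.8 kcal/mol, is 0.3 kcal/mol off, within the allowance; that allowance is the span's longer side from the median: a step can lie beyond the end nearer the median and within the allowance.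

This step is itself among the 31 steps counted. ωB97M-V/def2-TZVP puts the barriers of this class too high, and here B3LYP-D3(BJ)/def2-SVP happens to be the better guide: in the gas phase it gives this step an electronic barrier of 18.4 kcal/mol above the reactant at its lowest located minimum.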